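`CC(C)[S@@:4](=[O:7])[S:1][CH2:6]c1cccc(C(F)(F)F)c1`

Let us begin with what stands on the board. S4 carries an isopropyl group and a doubly bonded O7, and it is a stereocentre as drawn. S4 is also joined to S1, so the chain holds a sulfur-sulfur bond. S1 is joined to C6, a benzylic carbon that holds H6, a second hydrogen and an aryl ring, and that ring has a trifluoromethyl group in the meta position. Written out, the step is `CC(C)[S@@:4](=[O:7])[S:1][CH2:6]c1cccc(C(F)(F)F)c1>>CC(C)[S:4][OH:7].FC(F)(F)c1cccc([CH:6]=[S:1])c1`.

The step drawn here, read from left to right, is a syn elimination of a thiosulfinate over five centres, giving a thiocarbonyl compound and a sulfenic acid.

Let us read the two sides against each other. On the right, the former H6 sits on O7, and S4 keeps its isopropyl group and O7, which gives `CC(C)[S:4][OH:7]`. C6 keeps its aryl ring and stays attached to S1, which gives `FC(F)(F)c1cccc([CH:6]=[S:1])c1`. On the left S1 has two partners, S4 and C6; on the right it has C6 alone. So H6-O7 forms, H6-C6 breaks and S1-S4 breaks, while C6-S1 rises to a double bond and S4-O7 drops to a single bond. As drawn, the atoms O7, S4, S1, C6 and H6 make a chain, and the new H6-O7 bond joins its two ends. The trifluoromethyl group stays on the ring and the isopropyl group stays on S4, and no bond of either group stands among those that change.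

Two conventions go up on the board now. Unless something else is named, barriers are counted from the minimum at the reactant end of the path and given in electronic energy, in the gas phase, at B3LYP-D3(BJ)/def2-SVP. The bond orders are of Wiberg's kind, in the IAO basis and the charges are IAO charges. The path has a single stage.

Now we follow the hydrogen. Do H6-C6 and H6-O7 change together or one after the other? Along the path H6-C6 and H6-O7 change together. We keep H6 and S1-S4 in view and stop at a point on the climb: at 50% of the stretch of the path in which the bonds change, the electronic energy at B3LYP-D3(BJ)/def2-SVP in the gas phase is 14.2 kcal/mol above the minimum at the reactant end of the path, with H6-O7 at 1.28 Å (bond order 0.39), H6-C6 at 1.31 Å (0.49), S1-S4 at 2.54 Å (0.48).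

Where does the transition state lie? The transition state is reached at 51% of the stretch of the path in which the bonds change. And how far have the three bonds moved by then? The three forming and breaking bonds have made 52% of their change in bond order at the transition state, on average: by that measure (under 40% early, over 60% late) it is central; where it lies on the way, in per cent of the stretch, is another measure. How high does the transition state stand? The calculation finds a 14.4 kcal/mol barrier above the minimum at the reactant end of the path, in electronic energy at B3LYP-D3(BJ)/def2-SVP in the gas phase. Beside it stands a 24.3 kcal/mol barrier above the minimum at the reactant end of the path, in electronic energy at ωB97M-V/def2-TZVP//B3LYP-D3(BJ)/def2-SVP in the gas phase.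

We go on along the path with H6 and S1-S4 in view: at 75% of the stretch of the path in which the bonds change, the electronic energy at B3LYP-D3(BJ)/def2-SVP in the gas phase is 8.3 kcal/mol above the minimum at the reactant end of the path, with H6-O7 at 1.01 Å (bond order 0.74), H6-C6 at 1.79 Å (0.12), S1-S4 at 2.64 Å (0.26). The path goes on beyond the point at 75% of that stretch: the energy there is still 3.3 kcal/mol above the minimum at the product end of the path. The calculation gives a reaction energy of 5.0 kcal/mol between the minima at the two ends of the path, in electronic energy at B3LYP-D3(BJ)/def2-SVP in the gas phase. Oxidised sulfur needs a larger basis than def2-SVP. On the same geometries the more reliable ωB97M-V/def2-TZVP gives this step a reaction energy of +15.3 kcal/mol.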